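Look at the groups around the reacting atoms in `CCC/[N:8]=[C:2](\C)[N:1]=[N+:6]=[N-:4]>>CCC[n:8]1[c:2](C)[n:1][n:6][n:4]1`: a propyl group on N8, a methyl group on C2. The step drawn here, read from left to right, is an azide-tetrazole ring closure. What is the molecule on the left? It is an open chain, an imidoyl azide: N8 is double-bonded to C2, and C2 carries N1, the inner end of the azide group, whose three nitrogens run N1, N6, N4. N6 has a formal plus charge and the terminal N4 a formal minus charge. And on the right? You have a tetrazole, a five-membered ring of four nitrogens and one carbon, with no formal charges. Which bond is new? N8-N4 forms, and it joins the imine nitrogen to the azide terminus to close the ring. Which bond is gone? None breaks. In the drawing, N8-C2 and N1-N6 drop to single bonds and C2-N1 rises to a double bond.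

The comparison is of electronic energies in the gas phase; reaction energies are differences between the reactant and the product, each at its lowest located minimum; the geometries come from B3LYP-D3(BJ)/def2-SVP and stay the same at both levels. For this step the calculation gives a reaction energy of -15.9 kcal/mol at B3LYP/def2-SVP and of -17.5 kcal/mol at B3LYP-D3(BJ)/def2-SVP: a shift of -1.6 kcal/mol. Within the class, over 401 counted steps, the shift has its median at -0.8 kcal/mol; -1.2 kcal/mol to -0.3 kcal/mol holds eight of ten; this step, one of those counted, lies under that span. On a further step of the class, take 0.8 kcal/mol off the value at B3LYP/def2-SVP, and the result estimates that step's reaction energy at B3LYP-D3(BJ)/def2-SVP, give or take 0.5 kcal/mol, that span's farthest reach from its median; the margin is on the shift between the two levels alone, not on how accurate either level is. Worked on this step, -15.9 kcal/mol less 0.8 kcal/mol makes -16.7 kcal/mol, against -17.5 kcal/mol at B3LYP-D3(BJ)/def2-SVP; the difference, 0.8 kcal/mol, is outside the margin.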